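`COC[C@:7]1(C)[CH:2]=[CH:1][CH2:4]1`

Bonds C7-C4, C7-C2, C1-C4 and C2-C1 are the four that change in `COC[C@:7]1(C)[CH:2]=[CH:1][CH2:4]1>>COC/[C:7](C)=[CH:2]\[CH:1]=[CH2:4]`.

As drawn, from left to right, this step is an electrocyclic ring opening of a cyclobutene.

What is the reactant? It is `COC[C@:7]1(C)[CH:2]=[CH:1][CH2:4]1`, a four-membered carbon ring made of C7, C2, C1 and C4. The ring holds one double bond, C2-C1. C1 and C2 each carry one hydrogen, and C4 is a ring methylene joined to C1 and C7.

What sits on the remaining ring atom? C7 is a quaternary carbon. Its ring partners are C2 and C4, and outside the ring it bears a methyl group and a methoxymethyl group. The ether oxygen of that group stands one carbon away from C7. As drawn, C7 is a stereocentre.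

Which bond is lost? C7-C4 breaks, the ring bond between the quaternary carbon and the methylene. It is the one bond that breaks in this step. The bonds from C7 to the methyl and methoxymethyl groups are the same on both sides of the arrow.

What takes the place of the ring? An open chain, the diene `[CH2:4]=[CH:1]/[CH:2]=[C:7](/C)COC`, in which C7-C2 rises to a double bond, C1-C4 rises to a double bond and C2-C1 drops to a single bond.

What do the reacting atoms bear now? C4 is a methylene end of the chain. C7 has lost its stereocentre, and the double bond C7-C2 is drawn with the methoxymethyl group on the same side as C1.

Geometries from B3LYP-D3(BJ)/def2-SVP; on them electronic energies in the gas phase, barriers from the reactant at its lowest located minimum.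

This step's barrier is 37.0 kcal/mol at M06-2X/def2-TZVP and 37.3 kcal/mol at ωB97M-V/def2-TZVP: it moves by +0.3 kcal/mol.

That move has a median of +0.3 kcal/mol in its class (208 steps computed alike) and runs from 0.0 kcal/mol to +0.9 kcal/mol in eight of ten: this step lies inside that span.

The class's median move, +0.3 kcal/mol, is small: what counts on a next step of this class computed alike is the allowance: the barrier at M06-2X/def2-TZVP with the median added came within 0.6 kcal/mol of the barrier at ωB97M-V/def2-TZVP in eight of ten or more of these steps.

For this step too the sum came within the allowance: 37.3 kcal/mol, 0.0 kcal/mol from its barrier at ωB97M-V/def2-TZVP.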